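`C[N-:5][N+:6]#[C:4]C(F)(F)F.C[C:8](CO)=[CH2:3]`

A trifluoromethyl group sits on C4 and a methyl group on N5 of the nitrile imine, and a methyl group and a hydroxymethyl group sit on C8 of the alkene, whose other end, C3, is a methylene end: `C[N-:5][N+:6]#[C:4]C(F)(F)F.C[C:8](CO)=[CH2:3]>>C[N:5]1[N:6]=[C:4](C(F)(F)F)[CH2:3][C@:8]1(C)CO`. As drawn, from left to right, this step is a 1,3-dipolar cycloaddition of a nitrile imine to an alkene. The nitrile imine is a chain of three heavy atoms, N5, N6 and C4, with a formal negative charge on N5, a formal positive charge on N6 and a triple bond between N6 and C4. The alkene has its double bond between C3 and C8, and its hydroxyl group stands on the carbon attached to C8, one atom removed from the reacting centre; no bond of that group changes. Two bonds form, one at each end of the chain. C4-C3 joins the carbon with the trifluoromethyl group to the methylene end, and N5-C8 joins the methylated nitrogen to the alkene carbon that carries both substituents. C3-C8 drops to a single bond, and C4-N6 drops to a double bond. At the transition state, the reacting atoms N5, N6, C4, C3 and C8 form a ring of five atoms. The drawn product is a neutral ring of two adjacent nitrogens and three carbons. In it N5 bears its methyl group and C8, C4 holds the trifluoromethyl group beside its double bond to N6, C3 is a methylene group between C4 and C8, and C8 is a stereocentre with four different substituents: N5, C3, the methyl group and the hydroxymethyl group. Electronic energies in the gas phase, barriers from the complex of the two partners; both levels on geometries from B3LYP-D3(BJ)/def2-SVP. The two molecules first bind to a complex that lies 8.7 kcal/mol below them at B3LYP-D3(BJ)/def2-SVP; from the separated molecules the saddle point stands at 1.0 kcal/mol: the barriers here count from the complex, where the climb starts. One caution: in a basis of this size each partner borrows the other's basis functions once the two are close, which lowers the complex and the transition state by a few kcal/mol against the separated molecules (basis-set superposition). The barrier of this step: 9.7 kcal/mol at B3LYP-D3(BJ)/def2-SVP; 11.4 kcal/mol at B3LYP-D3(BJ)/def2-TZVP; the move, +1.7 kcal/mol. In its class, 285 steps computed alike, the same change comes to +0.7 kcal/mol in the median and to between +0.1 kcal/mol and +1.5 kcal/mol in eight of ten: this step lies over the upper end of that span. In eight of ten or more of these steps the class's median, added to the barrier at B3LYP-D3(BJ)/def2-SVP, gave the barrier at B3LYP-D3(BJ)/def2-TZVP to within 0.8 kcal/mol: on a next step of the class computed alike allow for that much. For this step the sum did not come within the allowance: 10.4 kcal/mol, 1.0 kcal/mol from its barrier at B3LYP-D3(BJ)/def2-TZVP; taken as it is, the barrier at B3LYP-D3(BJ)/def2-SVP misses that at B3LYP-D3(BJ)/def2-TZVP by 1.7 kcal/mol; this step is one of the 285 steps counted.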